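`C[C:7]#[N+:8][O-:1].C[C:2](C)=[CH2:5]`

The question: what does this step do to its bonds, and what correction separates its reaction energy in one kind of energy from that in another? The ring in which the bonds change has five atoms, C7, N8, O1, C5 and C2, and it is built from two molecules: `C[C:7]#[N+:8][O-:1].C[C:2](C)=[CH2:5]>>C[C:7]1=[N:8][O:1][CH2:5][C:2]1(C)C`. The step drawn here, read from left to right, is a 1,3-dipolar cycloaddition of a nitrile oxide to an alkene. On the left stands the nitrile oxide `C[C:7]#[N+:8][O-:1]`, with a triple bond C7-N8, a methyl group on C7, a formal positive charge on N8 and a formal negative charge on O1. Beside it stands the alkene `[CH2:5]=[C:2](C)C`, whose double bond C2-C5 joins C2, which carries two methyl groups, to the methylene end C5. On the right stands a single molecule, the ring compound `C[C:7]1=[N:8][O:1][CH2:5][C:2]1(C)C`, which bears no formal charges. Its new bonds are C7-C2, between the nitrile carbon and the dimethyl-substituted alkene carbon, and O1-C5, between the oxygen and the methylene end. C7-N8 drops to a double bond, and C2-C5 drops to a single bond. A single level serves throughout, B3LYP-D3(BJ)/def2-SVP in the gas phase, for geometries and harmonic frequencies too; in this class two molecules become one; a reaction energy here is the product side's energy less the reactant side's, taken between the separate, relaxed molecules of the two sides; each species counts as an ideal gas at 1 atm, 298.15 K. This step's reaction energy: -39.5 kcal/mol in electronic energy, -22.6 kcal/mol in free energy; the correction is +16.9 kcal/mol. +13.9 kcal/mol is the entropy term by itself: two freely moving molecules have become one, which trades translation and rotation for vibration; the remaining +3.0 kcal/mol of the correction comes from zero-point energy and thermal enthalpy. Across all classes, over 22,021 computed steps in which two molecules become one (none larger than 28 non-hydrogen atoms), the correction has a median of +18.1 kcal/mol, and four in five lie between +16.1 kcal/mol and +19.7 kcal/mol; without a class to go by, the estimate is the electronic reaction energy plus 18.1 kcal/mol, give or take 2.0 kcal/mol. That count is mostly of cycloadditions, though, and a whole class of any kind can lie outside its margin, often at about 15 kcal/mol. Among 1,539 counted steps of this class the median correction is +17.3 kcal/mol; +15.4 kcal/mol to +18.5 kcal/mol holds four in five; this step lies inside that range. The reaction energy in free energy of a further step of this class is estimated by its electronic reaction energy plus 17.3 kcal/mol, the margin being 1.9 kcal/mol, as far as that range reaches from the median; neither margin says how accurate a reaction energy is at this level: each measures the spread of the correction. The coarser rule, worked on this step, gives -21.4 kcal/mol where the calculation has -22.6 kcal/mol: 1.2 kcal/mol apart, inside the coarser rule's margin of 2.0 kcal/mol. With the class known, -39.5 kcal/mol plus 17.3 kcal/mol comes to -22.2 kcal/mol, which leaves 0.4 kcal/mol to the computed -22.6 kcal/mol, inside the class's margin of 1.9 kcal/mol; on this step the class's rule is the closer of the two.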